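How far apart do this step's barriers lie in two kinds of calculation on one set of geometries, and what is to be allowed for on a next step of its class?

In the reaction `O=[C:2]1CN2C[CH2:9][C@H:1]21>>O=[CH:2]CN1C[CH:9]=[CH:1]1`, the carbonyl group of a ketone sits on C2, the ring nitrogen stands next to C1, and C9 is a ring methylene carbon that carries H9. The steps classed with this one are steps that start from one molecule, taken from two public data sets and computed anew; they share one pattern of bonds with it: a carbon-hydrogen bond forms, a carbon-carbon bond breaks, a carbon-hydrogen bond breaks and a carbon-carbon single bond becomes a double bond. Of a structure only the changing bonds, and which of them have an atom in common, decide on membership; 10 non-hydrogen atoms is the largest member's size.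

The reactant is a bicyclic molecule of two four-membered rings that share a carbon-nitrogen bond: one ring holds the ketone, the other two methylene groups. C1 is the fusion carbon, bonded to the nitrogen, C2 and C9, and it bears one hydrogen. C2 has, besides its oxygen and C1, a methylene group that joins it to the nitrogen. C9 has a second hydrogen beside H9, and its other neighbour is a methylene group bonded to the nitrogen.

In the step, H9 passes from C9 to C2: C9-H9 breaks and C2-H9 forms, C2-C1 breaks, which opens the ketone's ring, and C9-C1 rises to a double bond. At the saddle point C1, C2, C9 and H9 form a ring of four atoms. The product has a four-membered ring with a double bond between C9 and C1, each bearing one hydrogen, and C2 is now an aldehyde carbon bearing the former H9.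

Geometries from B3LYP-D3(BJ)/def2-SVP; on them electronic energies in the gas phase, barriers from the minimum at the reactant end of the path. From B3LYP/def2-SVP to B3LYP-D3(BJ)/def2-SVP this step's barrier goes from 78.9 kcal/mol to 78.7 kcal/mol: by -0.2 kcal/mol. The 309 steps of its class computed alike show -0.2 kcal/mol in the median for that change, eight of ten between -0.6 kcal/mol and +0.3 kcal/mol: this step lies inside that span. In the median the class hardly moves, by -0.2 kcal/mol: what matters is the allowance; for a next step of this class computed alike, add the class's median to its barrier at B3LYP/def2-SVP and allow 0.5 kcal/mol either way for the barrier at B3LYP-D3(BJ)/def2-SVP: the sum lay that near in eight of ten or more of the steps counted. Left as it stands, this step's 78.9 kcal/mol at B3LYP/def2-SVP lies 0.2 kcal/mol from its barrier at B3LYP-D3(BJ)/def2-SVP; adding the median gives 78.7 kcal/mol and leaves 0.0 kcal/mol: within the allowance. This step is one of the 309 steps counted.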